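Let us begin with what the forecaster had on the board: the structures, the bonds that change, the level, the medium and the questions asked. It could see no number of the calculation. Here is the reaction as it saw it: `O=c1o[cH:3][cH:5][cH:7][cH:4]1.O=C[C:2](Cl)=[CH2:8]>>O=C[C@@:2]1(Cl)[C@@H:3]2OC(=O)[C@@H:4]([CH:7]=[CH:5]2)[CH2:8]1`. The step drawn here, read from left to right, is a Diels-Alder reaction of a 2-pyrone with an alkene. Partner A is `O=c1[cH:4][cH:7][cH:5][cH:3]o1`, which bears C3, C4, C5 and C7, and partner B is `[CH2:8]=[C:2](Cl)C=O`, which bears C2 and C8.

We read the drawing together. Partner A is a six-membered ring. In that ring C3 stands next to the ring oxygen, and C4 stands next to the carbonyl carbon. In partner B, C2 bears the chlorine and the aldehyde group, and C8 is the methylene end. Going from left to right, two bonds form, C4-C8 and C3-C2. C7-C5 rises to a double bond, C4-C7 and C5-C3 drop to single bonds, and C8-C2 drops to a single bond.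

Now we follow the forecaster's reasoning. The forecaster reasoned that partner A would be a reluctant reactant because its lactone conjugation would have to be given up. It expected the aldehyde group and the chlorine on partner B to help. The forecaster assumed that bringing two molecules together would add a cost in free energy. It guessed a barrier from that balance of cost and help. The forecaster reasoned that the unsymmetrical partner B would give two unequal bonds. It expected C4-C8 at the unsubstituted methylene end to be shorter and more advanced. It thought C3-C2 would lag at the carbon bearing the chlorine and the aldehyde group. The forecaster concluded that both bonds would still be long next to their product values and that the transition state would be early.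

Now we go to the calculation. The saddle point carries a single imaginary frequency of 476i cm-1, and the path has a single stage. C4-C8 makes up 79% of the stretching of the two forming bonds in the imaginary mode, and C3-C2 makes up 21% of the stretching of the two forming bonds in the imaginary mode.

Let us take a ruler to the structure. The optimised geometry has C4-C8 measuring 1.93 Å at the transition state. The forecast of 2.15 Å for C4-C8 came out 0.22 Å too long. At the other end of partner B we read C3-C2 measuring 2.58 Å. The forecast of 2.55 Å for C3-C2 came out 0.03 Å too short, which counts as a hit. For scale, the path ends with C4-C8 measuring 1.56 Å at the product end of the path and C3-C2 measuring 1.56 Å.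

Next we turn from distances to electrons. Charges are IAO charges and bond orders are Wiberg bond orders in the IAO basis, at B3LYP-D3(BJ)/def2-SVP. The two forming bonds show C4-C8 with a bond order of 0.54 at the transition state and C3-C2 with a bond order of 0.21. Within partner A we find C7-C5 with a bond order of 1.46, C4-C7 with a bond order of 1.27 and C5-C3 with a bond order of 1.42. In partner B we find C8-C2 with a bond order of 1.34. C4-C8 has covered 56% of the way to its product bond order, and C3-C2 has covered 22% of the way to its product bond order. On average the two forming bonds stand at 39% of their change in bond order. The blind forecast that the transition state would be early holds: the transition state is early.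

What passes between the two molecules? Partner A has given up 0.15 e of charge at the transition state, and partner B has taken up 0.15 e of charge at the transition state. As for the frontier orbitals, the gap from the HOMO of partner A to the LUMO of partner B at B3LYP-D3(BJ)/def2-SVP, 4.4 eV, is smaller than the gap from the HOMO of partner B to the LUMO of partner A at B3LYP-D3(BJ)/def2-SVP, 5.7 eV.

That leaves the cost, so we clear a corner of the board for energies. Unless something else is named, an energy here is a free energy (low modes after Grimme, 1 M) at ωB97M-V/def2-TZVP on geometries from B3LYP-D3(BJ)/def2-SVP in the gas phase and a barrier is counted from the separated molecules. Over the whole step the calculation gives a reaction energy of -11.6 kcal/mol between the separate, relaxed molecules of the two sides, in free energy (low modes after Grimme, 1 M) at ωB97M-V/def2-TZVP//B3LYP-D3(BJ)/def2-SVP in the gas phase. We look next at what each partner pays to reach its shape at the saddle point. The electronic distortion energy of partner A at B3LYP-D3(BJ)/def2-SVP in the gas phase, 18.4 kcal/mol, is larger than that of partner B, 13.4 kcal/mol. The 18.4 kcal/mol of electronic energy to distort partner A, the 13.4 kcal/mol of electronic energy to distort partner B and the electronic interaction energy of -19.8 kcal/mol between them add up to the barrier of 12.0 kcal/mol in electronic energy above the separated molecules at B3LYP-D3(BJ)/def2-SVP in the gas phase. The step as a whole then faces a 31.1 kcal/mol barrier above the separated molecules, in free energy (low modes after Grimme, 1 M) at ωB97M-V/def2-TZVP//B3LYP-D3(BJ)/def2-SVP in the gas phase. The blind forecast of 27.0 kcal/mol for the barrier in free energy (low modes after Grimme, 1 M) above the separated molecules at ωB97M-V/def2-TZVP//B3LYP-D3(BJ)/def2-SVP in the gas phase came out 4.1 kcal/mol too low.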